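The forecaster could see the two drawn structures, the product, and the bonds that change; it could see no energy, no length and no bond order from the calculation. The reaction is `Cl[C:7]1=[CH:9][CH:6]=[CH:2]C1.C=C[CH:4]=[O:1]>>C=C[C@@H:4]1[C@@:7]2(Cl)C[C@H:2]([CH:6]=[CH:9]2)[O:1]1`. To fix the names, partner A is `Cl[C:7]1=[CH:9][CH:6]=[CH:2]C1`, which bears C2, C6, C7 and C9, and partner B is `C=C[CH:4]=[O:1]`, which bears O1 and C4. As drawn, partner A is a five-membered carbocycle with two conjugated double bonds and a chlorine atom on C7. Partner B is an aldehyde whose carbonyl carbon C4 carries a vinyl group. Two bonds form: C7-C4 is the new bond between carbon atoms, and C2-O1 is the new bond between carbon and oxygen. In the product the double bond of the former diene lies between C9 and C6, the carbonyl group has become a single carbon-oxygen link, and the vinyl group is left untouched on C4. The reacting atoms form a ring of six atoms at the saddle point, and the path treated is the endo one.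

From these structures the forecaster reasoned that a carbonyl group should be a poor and polarised partner for a diene. It reasoned that the carbonyl carbon would be the electrophilic end and would be reached by the diene terminus ahead of the oxygen. The carbon-carbon bond was therefore expected to be the shorter of the two forming bonds at the saddle point, and the carbon-oxygen bond was expected to remain distinctly longer. The forecaster thought that the chlorine on C7 would stretch the forming carbon-carbon bond slightly. On the energy, the forecaster argued that the carbon-oxygen double bond should be costly to give up and that the bicyclic product should be no great reward, so the barrier was expected to exceed that of an ordinary all-carbon cycloaddition of this kind. As to position along the path, the forecaster judged that the transition state would be central.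

The geometry comes first. The optimised saddle point has C7-C4 measuring 2.05 Å at the transition state, and the forecast of 2.05 Å for C7-C4 is exactly the calculated value and counts as a hit. The partner bond is found with C2-O1 measuring 1.92 Å; here the forecast of 2.35 Å for C2-O1 is 0.43 Å longer than the calculated value. For reference, the completed bonds appear as C7-C4 measuring 1.58 Å at the product end of the path and C2-O1 measuring 1.46 Å. The stationary point carries a single imaginary frequency of 560i cm-1, and within that mode C7-C4 makes up 59% of the stretching of the two forming bonds in the imaginary mode.

How far each bond has come is a question for the bond orders, and a convention is needed: the charges are IAO charges and the bond orders are of Wiberg's kind, in the IAO basis, at B3LYP-D3(BJ)/def2-SVP. With that in place, the bond order of C7-C4 at the transition state, 0.45, and that of C2-O1, 0.44, are about the same. Within the carbon frame of partner A the calculation gives a C9-C6 bond order of 1.50 at the transition state, flanked by a C7-C9 bond order of 1.30 and a C6-C2 bond order of 1.33. The carbonyl group of partner B retains a C4-O1 bond order of 1.35. Expressed as progress, on average the two forming bonds stand at 48% of their change in bond order, and along the path C7-C4 and C2-O1 change together. Regarding the location of the saddle point on the path, the blind forecast that the transition state would be central holds: this is a central transition state.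

The energies need their own convention: energies are given in enthalpy at ωB97M-V/def2-TZVP//B3LYP-D3(BJ)/def2-SVP in the gas phase, unless something else is named, and a barrier is counted from the separated molecules. A decomposition is available in electronic energy only: the 25.7 kcal/mol of electronic energy to distort partner A, the 12.6 kcal/mol of electronic energy to distort partner B and the electronic interaction energy of -21.1 kcal/mol between them add up to the barrier of 17.2 kcal/mol in electronic energy above the separated molecules at B3LYP-D3(BJ)/def2-SVP in the gas phase. Between the two costs of deformation, the electronic distortion energy of partner B at B3LYP-D3(BJ)/def2-SVP in the gas phase, 12.6 kcal/mol, is smaller than that of partner A, 25.7 kcal/mol. The frontier orbitals of the separate molecules are also at hand, and the gap from the HOMO of partner A to the LUMO of partner B at B3LYP-D3(BJ)/def2-SVP, 4.0 eV, is smaller than the gap from the HOMO of partner B to the LUMO of partner A at B3LYP-D3(BJ)/def2-SVP, 6.2 eV. For the overall change the computation yields a reaction energy of -7.2 kcal/mol in enthalpy between the separate, relaxed molecules of the two sides at ωB97M-V/def2-TZVP//B3LYP-D3(BJ)/def2-SVP in the gas phase. The climb itself comes out as a 21.7 kcal/mol barrier in enthalpy above the separated molecules at ωB97M-V/def2-TZVP//B3LYP-D3(BJ)/def2-SVP in the gas phase; the blind forecast of 26.0 kcal/mol for the barrier in enthalpy above the separated molecules at ωB97M-V/def2-TZVP//B3LYP-D3(BJ)/def2-SVP in the gas phase lies 4.3 kcal/mol over the calculated value.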